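Take `N[C:8](O[CH:6](N)[CH2:3][NH2:5])=[O:7]>>N[C:8]1([OH:7])O[CH:6]1N.[NH:5]=[CH2:3]`: C6-C8 and O7-H5 must form, C6-C3 and N5-H5 must break. The steps classed with this one are steps that start from one molecule, taken from a public data set and computed anew; they share one pattern of bonds with it: a carbon-carbon bond forms, a hydrogen-oxygen bond forms, a carbon-carbon bond breaks, a hydrogen-nitrogen bond breaks, a carbon-nitrogen single bond becomes a double bond and a carbon-oxygen double bond becomes a single bond. For the class it counts which bonds change and which of them share an atom, nothing else in the molecule; no member has more than 10 non-hydrogen atoms.

What are you looking at in the reactant? It is one open chain, a carbamate whose single-bonded oxygen links C8 to C6. C8 carries an amino group and its double bond to O7. C6 carries an amino group and one hydrogen, and it is joined to C3. C3 is a methylene carbon bearing N5, the nitrogen of a primary amine, and H5 is one of the two hydrogens on N5.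

How do the bonds change? N5-H5 breaks and O7-H5 forms, and C8-O7 drops to a single bond. C6-C3 breaks and C6-C8 forms, a new bond between two carbons that already share the carbamate oxygen. C3-N5 rises to a double bond. And the saddle point? There the reacting atoms form a ring of six atoms: C6, C8, O7, H5, N5 and C3.

What do you get? Two molecules. One is `N[CH:6]1O[C:8]1(N)[OH:7]`, with a new three-membered ring of C6, C8 and the oxygen between them; C8 now bears a hydroxyl group, made of O7 and the former H5, along with its amino group. The other is `[CH2:3]=[NH:5]`, a small imine of C3 and N5, with two hydrogens on C3 and one on N5.

The two barriers are taken from the minimum at the reactant end of the path; one level serves throughout, B3LYP-D3(BJ)/def2-SVP, for geometries and harmonic frequencies too; free energies are for an ideal gas at 1 atm, 298.15 K; in this class one molecule passes through the saddle point. From electronic to Gibbs free energy a barrier adds three changes: zero-point energy, thermal enthalpy, and entropy times minus the temperature. This step's barrier: 86.9 kcal/mol in electronic energy, 83.1 kcal/mol in free energy; the correction is -3.8 kcal/mol. Four in five of 53 counted steps of the class show a correction from -3.8 kcal/mol to -1.2 kcal/mol, median -2.5 kcal/mol; this step's correction lies at the lower end of that range. With 2.5 kcal/mol taken off, the electronic barrier met the barrier in free energy within 1.3 kcal/mol in at least four of five counted steps; the same serves for a further step of the class. On this step the rule predicts 84.4 kcal/mol, the calculation finds 83.1 kcal/mol, 1.3 kcal/mol away, inside the margin.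

How often such an estimate holds was counted on some computed cases of the class; for further cases it may hold less often.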